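In `CC[N+:3](=[CH2:5])[O-:2].N#CC[N:6]=[CH2:1]>>CC[N:3]1[CH2:5][CH2:1][N:6](CC#N)[O:2]1`, the nitrone `[CH2:5]=[N+:3]([O-:2])CC` bears an ethyl group on its nitrogen N3, which also holds the oxygen O2 and the methylene end C5; the imine `[CH2:1]=[N:6]CC#N` bears a cyanomethyl group on its nitrogen N6, whose double bond runs to the methylene end C1. As drawn, from left to right, this step is a 1,3-dipolar cycloaddition of a nitrone to an imine. This way round is one of two ways in which these two partners could add; calculation alone does not settle which way such partners take in an experiment.

The nitrone is drawn with a formal positive charge on N3 and a formal negative charge on O2, while the imine carries no formal charge. C5 and C1 each hold two hydrogens and no other substituent. In the nitrone, O2 is bonded to N3 alone. The cyano group stands one methylene away from N6. The product `CC[N:3]1[CH2:5][CH2:1][N:6](CC#N)[O:2]1` is a neutral molecule with a five-membered ring that runs N3, C5, C1, N6, O2 and closes back on N3. Two bonds are new on the product side: C5-C1 joins the two methylene ends, and O2-N6 joins the oxygen of the nitrone to the nitrogen of the imine. C5-N3 drops to a single bond, and C1-N6 drops to a single bond. No atom leaves either partner. Both formal charges are gone in the product, where the ethyl-bearing N3 and the cyanomethyl-bearing N6 flank O2.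

The energies are electronic, in the gas phase; a reaction energy is the difference between the separate, relaxed molecules of the two sides; the two levels differ in how the energy is computed, not in the structures: the geometries are those of B3LYP-D3(BJ)/def2-SVP. This step's reaction energy is -1.0 kcal/mol at B3LYP-D3(BJ)/def2-SVP and 5.8 kcal/mol at B3LYP-D3(BJ)/def2-TZVP, a shift of +6.8 kcal/mol; the two levels give the reaction energy opposite signs. For this class (73 counted steps), the same change of level shifts the reaction energy by +7.7 kcal/mol in the median, by +6.9 kcal/mol to +9.6 kcal/mol in eight of ten; this step is not among those counted; it lies under that span. As to a further step of the class, its reaction energy at B3LYP-D3(BJ)/def2-SVP plus 7.7 kcal/mol stands for the one at B3LYP-D3(BJ)/def2-TZVP, give or take 1.9 kcal/mol (how far that span reaches from its median); that margin is on the change of level alone. For this step the rule yields -1.0 kcal/mol plus 7.7 kcal/mol, that is 6.7 kcal/mol; the value computed at B3LYP-D3(BJ)/def2-TZVP is 5.8 kcal/mol, a gap of 0.9 kcal/mol, inside the margin; a step beyond the span's end nearer the median can still lie inside the margin, which is the span's longer side. This step's reaction energy is better taken from ωB97M-V/def2-TZVP, which on the same geometries gives -2.9 kcal/mol. Whether the step is uphill or downhill therefore depends on the level.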